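`O=c1o[cH:9][c:5](-c2ccccc2)[cH:3][cH:2]1.CS[C:7]#[CH:8]`

Two bonds to make, C2-C7 and C9-C8, and four more that change order, in this step: `O=c1o[cH:9][c:5](-c2ccccc2)[cH:3][cH:2]1.CS[C:7]#[CH:8]>>CS[C:7]1=[CH:8][C@@H:9]2OC(=O)[C@H:2]1[CH:3]=[C:5]2c1ccccc1`. The step drawn here, read from left to right, is a Diels-Alder reaction of a 2-pyrone with an alkyne.

Start with the pyrone, a six-membered lactone. Its ring runs through the ring oxygen, the carbonyl carbon and the four carbons C2, C3, C5 and C9. C2 is bonded to the carbonyl carbon and carries one hydrogen. C9 is bonded to the ring oxygen and also carries one hydrogen. C3 has a hydrogen, and C5 has the phenyl group. Written with localised bonds, the ring has double bonds at C2-C3 and C5-C9, joined by the single bond C3-C5, so C2 and C9 are the two ends of the diene.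

The alkyne is small and terminal: C7 bears the sulfur of a methylthio group, and C8 bears one hydrogen.

Pairing to remember: C2-C7 forms between the carbon next to the carbonyl and the sulfur-bearing alkyne carbon. C9-C8 forms between the carbon next to the ring oxygen and the hydrogen-bearing alkyne carbon. C3-C5 rises to a double bond. C2-C3 and C5-C9 each drop to a single bond. C7-C8, a triple bond in the alkyne, is a double bond in the product. Nothing breaks outright: the ring oxygen and the carbonyl group stay where they are drawn.

New in the product is a six-membered carbocycle through C2, C3, C5, C9, C8 and C7, sharing C2, C3, C5 and C9 with the lactone ring. C2 now bears the carbonyl carbon, C3, C7 and one hydrogen; C9 bears the ring oxygen, C5, C8 and one hydrogen.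

B3LYP-D3(BJ)/def2-SVP, gas phase, for energies, geometries and harmonic frequencies alike; in this class two molecules meet at the saddle point, and both barriers count from the separated molecules. The energy that vibrations keep at absolute zero, the zero-point energy, differs between starting point and saddle point: that difference is added. The barrier goes from 13.4 kcal/mol in electronic energy to 14.0 kcal/mol with zero-point energy: by +0.6 kcal/mol. Over 157 counted reactions of the class: a median of +0.7 kcal/mol, +0.5 kcal/mol to +1.0 kcal/mol for four in five. A margin of 0.3 kcal/mol around the electronic barrier plus 0.7 kcal/mol took in at least four in five of these reactions: keep it for a further reaction. Here: 13.4 kcal/mol plus 0.7 kcal/mol makes 14.1 kcal/mol, against 14.0 kcal/mol computed: 0.1 kcal/mol apart, inside the margin. B3LYP-D3(BJ)/def2-SVP puts this step's electronic barrier too low: on the same geometries ωB97M-V/def2-TZVP gives 22.3 kcal/mol.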